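Faced with `CO[C:2]#[CH:1].N#CCO[BH:7]OCC#N>>CO[C:2](=[CH2:1])[B:7](OCC#N)OCC#N`, the forecaster reasoned that the boron atom would reach for the triple bond and that the hydrogen would come along behind it. The step drawn here, read from left to right, is a hydroboration of an alkyne by a free monomeric borane, boron and hydrogen adding to one side over four centres. Partner A is `[CH:1]#[C:2]OC`, which bears C1 and C2, and partner B is `N#CCO[BH:7]OCC#N`, which bears H7 and B7.

Reading the drawing as a bench chemist does, partner A is a small molecule: a methoxy group stands on C2, and C1 is the terminal carbon, still carrying its own hydrogen. Partner B has a boron atom carrying H7 and two alkoxy arms, each arm ending in a cyano group. In the product, boron stands on C2 next to the methoxy oxygen, the former H7 stands on C1, and C1 has become a methylene end. Two bonds form, C2-B7 and C1-H7, and one breaks, B7-H7. The link between C1 and C2 is drawn triple on the left and double on the right.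

The forecaster reasoned that the methoxy group would feed the triple bond and make C1 the electron-rich end. It reasoned that boron would naturally want that end. It judged the drawn placement mismatched: boron would go to the carbon fed by the oxygen, and the hydride would land on the negative end. This path was expected to cost more than the matched one. The two alkoxy groups should make the boron a weak acid, and that should push the barrier up further. The forecaster thought the cyano groups might pull some density back out. The forecaster inferred a figure for the barrier from these effects. The forecaster argued that a weak boron on the mismatched carbon would need more bond formation before the hydride could move. It pictured a four-centre transition state and guessed a length for each of B7-H7 and C1-H7. The forecaster concluded that this transition state would be central.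

Now to the climb. Barriers are counted from the separated molecules; unless something else is named they are given in electronic energy, in the gas phase, at ωB97M-V/def2-TZVP//B3LYP-D3(BJ)/def2-SVP. The path runs in one stage. For the cost of reshaping each molecule, the electronic distortion energy of partner B at B3LYP-D3(BJ)/def2-SVP in the gas phase, 40.3 kcal/mol, is larger than that of partner A, 8.3 kcal/mol. On the energy ledger, the 8.3 kcal/mol of electronic energy to distort partner A, the 40.3 kcal/mol of electronic energy to distort partner B and the electronic interaction energy of -26.6 kcal/mol between them add up to the barrier of 22.0 kcal/mol in electronic energy above the separated molecules at B3LYP-D3(BJ)/def2-SVP in the gas phase. For the step from end to end, the calculation reports a reaction energy in electronic energy between the separate, relaxed molecules of the two sides at ωB97M-V/def2-TZVP//B3LYP-D3(BJ)/def2-SVP in the gas phase that comes to -59.8 kcal/mol. The barrier to carry forward is a 24.6 kcal/mol barrier in electronic energy above the separated molecules at ωB97M-V/def2-TZVP//B3LYP-D3(BJ)/def2-SVP in the gas phase. The blind forecast of 27.0 kcal/mol for the barrier in electronic energy above the separated molecules at ωB97M-V/def2-TZVP//B3LYP-D3(BJ)/def2-SVP in the gas phase lies 2.4 kcal/mol over the calculated value.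

Next, the geometry, starting with the bond that has to break. The optimised structures have B7-H7 measuring 1.20 Å at the reactant end of the path and B7-H7 measuring 1.25 Å at the transition state. The forecast of 1.36 Å for B7-H7 is 0.11 Å longer than the calculated value. Along the path, the new bond to hydrogen has C1-H7 measuring 1.09 Å at the product end of the path and C1-H7 measuring 1.79 Å at the transition state. The forecast of 1.52 Å for C1-H7 is 0.27 Å shorter than the calculated value. The new carbon-boron bond shows C2-B7 measuring 1.75 Å and C2-B7 measuring 1.57 Å at the product end of the path.

Bond orders and charges come next. Charges are IAO charges and bond orders are Wiberg bond orders in the IAO basis, at B3LYP-D3(BJ)/def2-SVP. The saddle point has C2-B7 with a bond order of 0.54 at the transition state, C1-H7 with a bond order of 0.15 and B7-H7 with a bond order of 0.73. The link between the two carbons appears as C2-C1 with a bond order of 2.09. Between the molecules, partner A has given up 0.28 e of charge at the transition state, and partner B has taken up 0.28 e of charge at the transition state. Counted along the path, C2-B7 stands at 55% of its change in bond order at the transition state, C1-H7 stands at 15% of its change in bond order and B7-H7 stands at 23% of its change in bond order. The three forming and breaking bonds have made 31% of their change in bond order on average. The blind forecast that the transition state would be central does not hold: the saddle point is early.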